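I start from the drawing: `C[Si:4](C)(C)[N:8](c1cccc(C#N)c1)[CH:7]=[O:3]>>C[Si:4](C)(C)[O:3]/[CH:7]=[N:8]/c1cccc(C#N)c1`. Si4 carries three methyl groups and sits on N8. N8 also bears an aryl ring, with a cyano group meta to N8 on that ring. The third group on N8 is C7, which carries one hydrogen and a double bond to O3. So O3 stands next to the silicon, across C7. Si4-O3 forms and Si4-N8 breaks. N8-C7 rises to a double bond and C7-O3 drops to a single bond.

As drawn, from left to right, this step is a 1,3-shift of a silyl group from nitrogen to oxygen.

What would one expect from these structures? The forecaster pictured silicon bridging N8 and O3 across C7. It reasoned that silicon would tolerate the expanded coordination. It expected the short distance of travel to help. It expected the cost to lie in bending silicon toward the oxygen.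

For the two ends, the forecaster argued that the aryl ring should compete for the lone pair on N8. It expected the cyano group to weaken the donation into the carbonyl further. It thought the silicon-oxygen bond should be strong relative to the silicon-nitrogen bond. It expected the lone pair of the product's nitrogen to conjugate with the aryl ring. It concluded that the product should be slightly more stable than the reactant.

How high is the climb? Energies are given in electronic energy at ωB97M-V/def2-TZVP//B3LYP-D3(BJ)/def2-SVP in the gas phase, unless something else is named, and a barrier is counted from the reactant at its lowest located minimum. I begin with the bare number: the calculation gives an 18.5 kcal/mol barrier in electronic energy above the reactant at its lowest located minimum at ωB97M-V/def2-TZVP//B3LYP-D3(BJ)/def2-SVP in the gas phase. The blind forecast of 24.0 kcal/mol for the barrier in electronic energy above the reactant at its lowest located minimum at ωB97M-V/def2-TZVP//B3LYP-D3(BJ)/def2-SVP in the gas phase lies 5.5 kcal/mol over the calculated value.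

Now I go through the kinds of energy, one at a time. Adding zero-point energy, I get an 18.2 kcal/mol barrier in electronic energy with zero-point energy above the reactant at its lowest located minimum at ωB97M-V/def2-TZVP//B3LYP-D3(BJ)/def2-SVP in the gas phase. For enthalpy I write down a 17.7 kcal/mol barrier in enthalpy above the reactant at its lowest located minimum at ωB97M-V/def2-TZVP//B3LYP-D3(BJ)/def2-SVP in the gas phase. Free energy comes next, and I note an 18.7 kcal/mol barrier in free energy (harmonic, 1 atm) above the reactant at its lowest located minimum at ωB97M-V/def2-TZVP//B3LYP-D3(BJ)/def2-SVP in the gas phase. Changing how the low modes are handled, I reach an 18.6 kcal/mol barrier in free energy (low modes after Grimme, 1 atm) above the reactant at its lowest located minimum at ωB97M-V/def2-TZVP//B3LYP-D3(BJ)/def2-SVP in the gas phase.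

One more choice remains. A standard state fixes the reference concentration at which the free energy of a dissolved species is quoted. On that footing I take an 18.7 kcal/mol barrier in free energy (harmonic, 1 M) above the reactant at its lowest located minimum at ωB97M-V/def2-TZVP//B3LYP-D3(BJ)/def2-SVP in the gas phase.

Next I keep the geometries and swap the method. With the saddle point and the minima on both sides kept as optimised at B3LYP-D3(BJ)/def2-SVP, the barrier in electronic energy above the reactant at its lowest located minimum in the gas phase comes to 20.0 kcal/mol at B3LYP-D3(BJ)/def2-SVP, 19.1 kcal/mol at B3LYP-D3(BJ)/6-31G(d), 21.4 kcal/mol at M06-2X/6-311+G(d,p), 18.9 kcal/mol at PBE0-D3(BJ)/def2-SVP and 18.5 kcal/mol at ωB97M-V/def2-TZVP.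

Last, I wrap a continuum around the molecule. Going from the gas phase to the SMD (solvation model based on density) continuum model of acetonitrile at B3LYP-D3(BJ)/def2-SVP, in electronic energy, moves the barrier, counted from the reactant at its lowest located minimum, by 0.2 kcal/mol, which counts as about the same.

Where does the step lead? The path ends with a reaction energy in electronic energy between the minima at the two ends of the path at ωB97M-V/def2-TZVP//B3LYP-D3(BJ)/def2-SVP in the gas phase that comes to -0.3 kcal/mol. The blind forecast of -3.0 kcal/mol for the reaction energy in electronic energy between the separate, relaxed molecules of the two sides at ωB97M-V/def2-TZVP//B3LYP-D3(BJ)/def2-SVP in the gas phase lies 2.7 kcal/mol under the calculated value.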